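In `N#Cc1ccc([N:7]=[N+:5]=[N-:4])cc1.O=[N+]([O-])[CH:9]=[CH2:3]>>N#Cc1ccc([N:7]2[N:5]=[N:4][CH2:3][C@@H:9]2[N+](=O)[O-])cc1`, two new bonds have to be made, N7-C9 and N4-C3. None has to break as drawn, while N7-N5 drops to a single bond and C9-C3 drops to a single bond. N7 is the azide nitrogen that carries the aryl ring with its cyano group, and N4 is the terminal nitrogen of the azide. C9 is the alkene carbon that bears the nitro group, and C3 is the methylene end of the alkene. As drawn, from left to right, this step is a 1,3-dipolar cycloaddition of an azide to an alkene. In the product, C9 keeps the nitro group and is joined to N7 and to C3, and C3 is joined to N4. At the saddle point the reacting atoms form a ring of five atoms. That saddle point and the minima on both sides were optimised at B3LYP-D3(BJ)/def2-SVP in the gas phase, and every other level named here is a single point on those geometries. How high is the barrier, level by level? What reaction energy belongs to each level? And by how much does each single point differ from the level of the optimisation?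

Unless something else is named, an energy here is an electronic energy at B3LYP-D3(BJ)/def2-SVP in the gas phase, and a barrier is counted from the separated molecules. The level of the optimisation itself returns a 10.7 kcal/mol barrier at B3LYP-D3(BJ)/def2-SVP in the gas phase, in electronic energy, above the separated molecules. The first single point changes the basis set alone and gives a 9.1 kcal/mol barrier at B3LYP-D3(BJ)/6-31G(d)//B3LYP-D3(BJ)/def2-SVP in the gas phase, in electronic energy, above the separated molecules. The next pair of single points shares one functional on two basis sets. On the first of these basis sets the calculation arrives at a 13.5 kcal/mol barrier at M06-2X/6-31G(d)//B3LYP-D3(BJ)/def2-SVP in the gas phase, in electronic energy, above the separated molecules. Its partner yields a 19.1 kcal/mol barrier at M06-2X/def2-TZVP//B3LYP-D3(BJ)/def2-SVP in the gas phase, in electronic energy, above the separated molecules. Two further functionals complete the series. One of them comes to a 13.7 kcal/mol barrier at PBE0-D3(BJ)/def2-TZVP//B3LYP-D3(BJ)/def2-SVP in the gas phase, in electronic energy, above the separated molecules. The other comes to a 16.4 kcal/mol barrier at ωB97X-D/6-311+G(d,p)//B3LYP-D3(BJ)/def2-SVP in the gas phase, in electronic energy, above the separated molecules.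

Now the reaction energies, in the same sequence of levels. The level of the optimisation returns a -29.0 kcal/mol reaction energy at B3LYP-D3(BJ)/def2-SVP in the gas phase, in electronic energy, between the separate, relaxed molecules of the two sides. The change of basis set alone gives a -30.1 kcal/mol reaction energy at B3LYP-D3(BJ)/6-31G(d)//B3LYP-D3(BJ)/def2-SVP in the gas phase, in electronic energy, between the separate, relaxed molecules of the two sides. The pair with the shared functional yields a -35.5 kcal/mol reaction energy at M06-2X/6-31G(d)//B3LYP-D3(BJ)/def2-SVP in the gas phase, in electronic energy, between the separate, relaxed molecules of the two sides. Its second member comes to a -28.4 kcal/mol reaction energy at M06-2X/def2-TZVP//B3LYP-D3(BJ)/def2-SVP in the gas phase, in electronic energy, between the separate, relaxed molecules of the two sides. The remaining two single points end with a -31.5 kcal/mol reaction energy at PBE0-D3(BJ)/def2-TZVP//B3LYP-D3(BJ)/def2-SVP in the gas phase, in electronic energy, between the separate, relaxed molecules of the two sides. The last of them stands at a -32.2 kcal/mol reaction energy at ωB97X-D/6-311+G(d,p)//B3LYP-D3(BJ)/def2-SVP in the gas phase, in electronic energy, between the separate, relaxed molecules of the two sides.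

What remains is each single point against the level of the optimisation, barrier by barrier. For the change of basis set alone, set against B3LYP-D3(BJ)/def2-SVP, B3LYP-D3(BJ)/6-31G(d)//B3LYP-D3(BJ)/def2-SVP lowers the barrier, counted from the separated molecules, by 1.6 kcal/mol, both in electronic energy in the gas phase. The two single points with the shared functional come next. On the first basis set, set against B3LYP-D3(BJ)/def2-SVP, M06-2X/6-31G(d)//B3LYP-D3(BJ)/def2-SVP raises the barrier, counted from the separated molecules, by 2.8 kcal/mol, both in electronic energy in the gas phase. On the second, set against B3LYP-D3(BJ)/def2-SVP, M06-2X/def2-TZVP//B3LYP-D3(BJ)/def2-SVP raises the barrier, counted from the separated molecules, by 8.4 kcal/mol, both in electronic energy in the gas phase. Two single points remain. For the first of them, set against B3LYP-D3(BJ)/def2-SVP, PBE0-D3(BJ)/def2-TZVP//B3LYP-D3(BJ)/def2-SVP raises the barrier, counted from the separated molecules, by 3.0 kcal/mol, both in electronic energy in the gas phase. For the last, set against B3LYP-D3(BJ)/def2-SVP, ωB97X-D/6-311+G(d,p)//B3LYP-D3(BJ)/def2-SVP raises the barrier, counted from the separated molecules, by 5.7 kcal/mol, both in electronic energy in the gas phase.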